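The bonds to be broken and made can be read from the labels of the reaction as drawn, `N#C[C:4]1=[C:6](c2cccc(Cl)c2)[C@@H:9]2O[C@H:3]1[CH:5]=[CH:1]2>>N#C[C:4]#[C:6]c1cccc(Cl)c1.o1[cH:9][cH:1][cH:5][cH:3]1`. The step drawn here, read from left to right, is a retro-Diels-Alder loss of an alkyne from a 7-oxanorbornadiene to a furan.

C9-C6 and C3-C4 are the two bonds that break. Across the arrow, no pair of atoms gains a bond that it lacks in the reactant; what is made on the product side is added bond order between atoms already joined. C9-C1 rises to a double bond, and C5-C3 rises to a double bond. C1-C5, a double bond in the reactant, drops to a single bond. C4-C6, also a double bond in the reactant, is a triple bond in the alkyne.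

The left side holds one bicyclic molecule. Its bridgehead carbons are C3 and C9, each carrying one hydrogen, and a single oxygen atom links them. C3 is also bound to C4 and C5, and C9 to C6 and C1. C4 and C6 carry no hydrogen: C4 bears the cyano group, and C6 bears a phenyl ring with chlorine at the meta position.

The right side holds two separate molecules. One is the alkyne, an open chain made up of C4, C6 and their two substituents. The other is furan, a five-membered ring holding one oxygen atom. In furan, C9 and C3 are the carbons next to the oxygen, and C1 and C5 are the pair that joins them.

By reaction energy is meant the difference between the separate, relaxed molecules of the two sides; the comparison is of electronic energies in the gas phase; the geometries come from B3LYP-D3(BJ)/def2-SVP and stay the same at both levels. This step's reaction energy reads 13.9 kcal/mol at B3LYP-D3(BJ)/def2-SVP and 10.2 kcal/mol at B3LYP-D3(BJ)/def2-TZVP, a shift of -3.7 kcal/mol. For this class (242 counted steps), the median shift is -4.5 kcal/mol and eight of ten fall between -6.1 kcal/mol and -3.8 kcal/mol; this step is among those counted and lies over that span. For a further step in this class, take 4.5 kcal/mol off its reaction energy at B3LYP-D3(BJ)/def2-SVP to estimate the one at B3LYP-D3(BJ)/def2-TZVP, with a margin of 1.6 kcal/mol, that span's farthest reach from its median; what the margin covers is the shift's spread among the counted steps, not the error of either level. Worked on this step, 13.9 kcal/mol less 4.5 kcal/mol makes 9.4 kcal/mol; the calculation at B3LYP-D3(BJ)/def2-TZVP has 10.2 kcal/mol; 0.8 kcal/mol apart, inside the margin; a step beyond the span's end nearer the median can still lie inside the margin, which is the span's longer side. B3LYP-D3(BJ)/def2-TZVP puts this step's reaction energy too low: on the same geometries ωB97M-V/def2-TZVP gives +18.1 kcal/mol.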